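Take the reacting atoms of `[BH3-:1][NH3+:8].Fc1cc(F)cc(C[CH:4]=[O:2])c1>>[BH2:1][NH2:8].Fc1cc(F)cc(C[CH2:4][OH:2])c1` in turn. On the left, `[BH3-:1][NH3+:8]` is a boron joined to a nitrogen: B1 carries three hydrogens, H1 among them, and a formal minus charge, while N8 carries three hydrogens, H8 among them, and a formal plus charge. Its partner `[O:2]=[CH:4]Cc1cc(F)cc(F)c1` is an aldehyde. C4 carries one hydrogen and a double bond to O2, and its remaining neighbour is a methylene carbon linking it to a benzene ring with two fluorines, each meta to that methylene group.

As drawn, from left to right, this step is a transfer of two hydrogens from an amine borane to a carbonyl group.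

H1 passes from B1 to C4: B1-H1 breaks and H1-C4 forms. H8 passes from N8 to O2: H8-N8 breaks and H8-O2 forms. C4-O2 drops to a single bond. On the right, `[OH:2][CH2:4]Cc1cc(F)cc(F)c1` is an alcohol: C4 carries two hydrogens, the former H1 one of them, and has four neighbours in place of three, and O2 carries the former H8. The partner product `[BH2:1][NH2:8]` has two hydrogens on B1 and two on N8, and both atoms are drawn with no formal charge.

By reaction energy is meant the difference between the separate, relaxed molecules of the two sides; all energies are electronic energies in the gas phase; the geometries come from B3LYP-D3(BJ)/def2-SVP and stay the same at both levels. At M06-2X/def2-TZVP this step's reaction energy is -28.5 kcal/mol; at ωB97M-V/def2-TZVP it is -25.9 kcal/mol: a shift of +2.6 kcal/mol. For this class (296 counted steps), shifts run from +2.0 kcal/mol to +2.7 kcal/mol in eight cases of ten, with a median of +2.3 kcal/mol; among those counted, this step lies inside that span. As to a further step of the class, its reaction energy at M06-2X/def2-TZVP plus 2.3 kcal/mol stands for the one at ωB97M-V/def2-TZVP, allowing 0.4 kcal/mol, as far as that span reaches from the median; such a margin covers the move from one level to the other and says nothing of the error left at the second. On this step: -28.5 kcal/mol plus 2.3 kcal/mol gives -26.2 kcal/mol; the value computed at ωB97M-V/def2-TZVP is -25.9 kcal/mol; the two values lie 0.3 kcal/mol apart, inside the margin.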